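`CCOC(=O)[c:8]1[cH:10][cH:12][cH:6][c:13]([O:4][CH2:5][CH:7]=[CH2:11])[cH:9]1`

The ring carbon C13 carries the ether oxygen O4, and O4 carries an allyl chain: C5, then C7, then C11. C11 is the open methylene end of that chain. C6 sits next to C13 in the ring and bears a hydrogen. C9 is the other ring neighbour of C13. The ester group sits on C8, across the ring from C6. I write the step down: `CCOC(=O)[c:8]1[cH:10][cH:12][cH:6][c:13]([O:4][CH2:5][CH:7]=[CH2:11])[cH:9]1>>CCOC(=O)[C:8]1=[CH:9][C:13](=[O:4])[C@H:6]([CH2:11][CH:7]=[CH2:5])[CH:12]=[CH:10]1`.

Now the bonds. C6-C11 forms. O4-C5 breaks. C13-O4 rises to a double bond, and so does C5-C7. C7-C11 drops to a single bond. C6-C13 drops to a single bond too. In the ring, C12-C10 and C8-C9 rise to double bonds, while C6-C12, C8-C10 and C13-C9 drop to single bonds. So O4, C5, C7, C11, C6 and C13 make up the ring of six atoms that holds C6-C11 and O4-C5. The step drawn here, read from left to right, is a Claisen-type [3,3]-sigmatropic rearrangement of an allyl vinyl or allyl aryl ether, sulfide or amine.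

What should all this cost? The forecaster reasoned that losing the aromatic ring would be the main cost of the barrier. The forecaster expected O4-C5 to run ahead of C6-C11. It reasoned that growing carbonyl character at O4 and C13 would assist the break, while forming C6-C11 would require the ring to give up its aromatic character. The forecaster concluded that the transition state should be central. It expected one stage through a single transition state.

I commit to the path now. Energies need their ground: unless something else is named, an energy here is an electronic energy at B3LYP-D3(BJ)/def2-SVP in the gas phase, and a barrier is counted from the minimum at the reactant end of the path. Bonds need theirs: by bond order is meant the Wiberg bond order in the IAO basis. The calculation holds O4, C5, C7, C11, C6 and C13 in a chair at the saddle point. I keep my eye on C6-C11 and O4-C5: at 4% of the stretch of the path in which the bonds change the electronic energy at B3LYP-D3(BJ)/def2-SVP in the gas phase is 13.7 kcal/mol above the minimum at the reactant end of the path, with C6-C11 at 2.60 Å (bond order 0.05), O4-C5 at 1.50 Å (0.87).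

Where does the transition state lie? The transition state comes at 55% of the stretch of the path in which the bonds change. The blind forecast that the transition state would be central holds: judged by how far the bond changes have come at the transition state, 55% on average (under 40% early, over 60% late), the transition state is central; the per cent of the stretch says where it lies on the way, which is another measure.

Do these two bonds change together or one after the other? The blind forecast that O4-C5 would change before C6-C11 along the path holds: along the path O4-C5 changes before C6-C11. On the stretch itself, O4-C5 reaches half of its change at 39% of the stretch of the path in which the bonds change, and C6-C11 reaches half of its change at 62% of that stretch.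

How many stages does the path take? The blind forecast that the path would run in one stage holds: the path runs in one stage.

How high is the climb? The calculation gives a barrier of 40.8 kcal/mol in electronic energy above the minimum at the reactant end of the path at ωB97M-V/def2-TZVP//B3LYP-D3(BJ)/def2-SVP in the gas phase. Beside it stands a barrier of 35.2 kcal/mol in electronic energy above the minimum at the reactant end of the path at B3LYP-D3(BJ)/def2-SVP in the gas phase. The blind forecast of 32.0 kcal/mol for the barrier in electronic energy above the minimum at the reactant end of the path at B3LYP-D3(BJ)/def2-SVP in the gas phase was 3.2 kcal/mol too low.

Then I return to C6-C11 and O4-C5: at 73% of the stretch of the path in which the bonds change the electronic energy at B3LYP-D3(BJ)/def2-SVP in the gas phase is 31.8 kcal/mol above the minimum at the reactant end of the path, with C6-C11 at 1.96 Å (bond order 0.62), O4-C5 at 2.32 Å (0.13). The point at 73% of that stretch is not the path's end: its energy stands 17.6 kcal/mol above the minimum at the product end of the path. Then comes a reaction energy of 14.2 kcal/mol in electronic energy between the minima at the two ends of the path at B3LYP-D3(BJ)/def2-SVP in the gas phase.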